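Two bonds have to be made in `FC(F)[C:9]#[N+:7][S-:5].C[C:1](C)=[N:2]C1CC1>>C[C:1]1(C)[C:9](C(F)F)=[N:7][S:5][N:2]1C1CC1`: C9-C1 and S5-N2. As drawn, nothing breaks outright. C9-N7 drops to a double bond, and C1-N2 drops to a single bond. The product has a five-membered ring with sulfur and two nitrogens in it. As drawn, from left to right, this step is a 1,3-dipolar cycloaddition of a nitrile sulfide to an imine. This way round is one of two ways in which these two partners could add; calculation alone does not settle which way such partners take in an experiment.

Now let us ask what we mean when we say the barrier of this step. How high is the saddle point, and in which kind of energy? From which zero do we count it? One saddle point can carry several correct numbers, and we take them one at a time on the board.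

We need a convention before we write any energy: here the level is ωB97M-V/def2-TZVP//B3LYP-D3(BJ)/def2-SVP in the gas phase, energies are told in electronic energy and a barrier is measured from the separated molecules, save where something else is named. Our opening entry is the bare electronic count, and the calculation gives a barrier of 14.6 kcal/mol in electronic energy above the separated molecules at ωB97M-V/def2-TZVP//B3LYP-D3(BJ)/def2-SVP in the gas phase. Zero-point energy comes next, and the board gets a barrier of 15.6 kcal/mol in electronic energy with zero-point energy above the separated molecules at ωB97M-V/def2-TZVP//B3LYP-D3(BJ)/def2-SVP in the gas phase. Enthalpy is the following entry, with a barrier of 15.0 kcal/mol in enthalpy above the separated molecules at ωB97M-V/def2-TZVP//B3LYP-D3(BJ)/def2-SVP in the gas phase. Then we turn to free energy, where we write down a barrier of 30.1 kcal/mol in free energy (harmonic, 1 atm) above the separated molecules at ωB97M-V/def2-TZVP//B3LYP-D3(BJ)/def2-SVP in the gas phase. The barrier, counted from the separated molecules, rises by 15.5 kcal/mol when free energy (harmonic, 1 atm) takes the place of electronic energy at B3LYP-D3(BJ)/def2-SVP in the gas phase. Handling the low modes after Grimme, we now have a barrier of 30.1 kcal/mol in free energy (low modes after Grimme, 1 atm) above the separated molecules at ωB97M-V/def2-TZVP//B3LYP-D3(BJ)/def2-SVP in the gas phase.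

The standard state of a free energy for dissolved molecules fixes the concentration to which that free energy refers, in place of the pressure used for a gas. Changing the reference in this way, the harmonic treatment gives a barrier of 28.2 kcal/mol in free energy (harmonic, 1 M) above the separated molecules at ωB97M-V/def2-TZVP//B3LYP-D3(BJ)/def2-SVP in the gas phase. With the low modes after Grimme on that same reference, the entry is a barrier of 28.2 kcal/mol in free energy (low modes after Grimme, 1 M) above the separated molecules at ωB97M-V/def2-TZVP//B3LYP-D3(BJ)/def2-SVP in the gas phase.

All of these entries count from the separated molecules. From where else can we count? The two partners can also start as the complex they form, the minimum at the reactant end of the path. With that complex as the zero, the electronic count comes out as a barrier of 20.5 kcal/mol in electronic energy above the complex of the two partners at ωB97M-V/def2-TZVP//B3LYP-D3(BJ)/def2-SVP in the gas phase. For free energy from the same zero, we write a barrier of 25.0 kcal/mol in free energy (harmonic, 1 atm) above the complex of the two partners at ωB97M-V/def2-TZVP//B3LYP-D3(BJ)/def2-SVP in the gas phase. Handling the low modes after Grimme, we have a barrier of 23.0 kcal/mol in free energy (low modes after Grimme, 1 atm) above the complex of the two partners at ωB97M-V/def2-TZVP//B3LYP-D3(BJ)/def2-SVP in the gas phase.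

How far apart do the two zeros lie? Counted from the complex of the two partners the barrier in electronic energy at B3LYP-D3(BJ)/def2-SVP in the gas phase is 9.3 kcal/mol higher than counted from the separated molecules. One caution: in a basis of this size each partner borrows the other's basis functions once the two are close, which lowers the complex and the transition state by a few kcal/mol against the separated molecules (basis-set superposition).

Where does the step lead? The path closes on a reaction energy that comes to -26.3 kcal/mol in electronic energy between the minima at the two ends of the path at B3LYP-D3(BJ)/def2-SVP in the gas phase. The calculation also arrives at a reaction energy that comes to -39.4 kcal/mol in electronic energy between the minima at the two ends of the path at ωB97M-V/def2-TZVP//B3LYP-D3(BJ)/def2-SVP in the gas phase.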